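Picture what the forecaster had in front of it: the drawn structures, the list of bonds that change, the level and the medium. What did it lack? Every number of the calculation. You start in the same place, with `[O:1]1[CH2:9][CH2:8][C@@H:6]2[CH2:5][C@H:3]12`. A three-membered ring of C3, C5 and C6 shares its C3 and C6 atoms with a five-membered ring that also holds O1, C9 and C8. The products are `[CH2:8]=[CH:6][CH:3]=[CH2:5]` and `[O:1]=[CH2:9]`. Read the changes off the drawing. C5-C6 breaks, C8-C9 breaks, and O1-C3 breaks. C6-C8 rises to a double bond, C5-C3 rises to a double bond, and C9-O1 rises to a double bond. The four carbons leave as one molecule, and O1 departs with C9.

How did the forecaster get from there to a barrier? The forecaster reasoned that opening the small ring, the new carbonyl and the conjugated product should bring the barrier down. It reasoned also that three single bonds would have to stretch before the new double bonds could pay anything back, so the climb should stay that of a fragmentation needing strong heating. On the lengths, the forecaster judged C5-C6 the weakest of the three and expected it to be clearly stretched at the saddle point. It expected O1-C3 to be stretched somewhat further still, since the forecaster thought the oxygen lone pairs would help that cleavage along. With single bonds stretched and double bonds only partly made, the forecaster pictured a central transition state.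

Now follow the calculation, geometry to begin with. You find in the optimised reactant a C5-C6 distance of 1.52 Å at the reactant end of the path, and at the top of the path a C5-C6 distance of 2.27 Å at the transition state. On that ring bond, the forecast of 2.05 Å for C5-C6 came out 0.22 Å too short. What about the bond to oxygen? It starts with an O1-C3 distance of 1.40 Å at the reactant end of the path and reaches an O1-C3 distance of 1.92 Å at the transition state. The forecast of 2.10 Å for O1-C3 came out 0.18 Å too long. The remaining breaking bond shows a C8-C9 distance of 1.75 Å.

How high is the saddle point? A word on conventions: what follows is electronic energy at ωB97M-V/def2-TZVP on geometries from B3LYP-D3(BJ)/def2-SVP in the gas phase wherever nothing else is named, with each barrier counted from the minimum at the reactant end of the path. The computed climb is a 76.2 kcal/mol barrier in electronic energy above the minimum at the reactant end of the path at ωB97M-V/def2-TZVP//B3LYP-D3(BJ)/def2-SVP in the gas phase. For the height, then: the blind forecast of 52.0 kcal/mol for the barrier in electronic energy above the minimum at the reactant end of the path at ωB97M-V/def2-TZVP//B3LYP-D3(BJ)/def2-SVP in the gas phase came out 24.2 kcal/mol too low.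

Where along the way does the saddle point sit? You need one definition: by bond order is meant the Wiberg bond order in the IAO basis, by charge the IAO charge, at B3LYP-D3(BJ)/def2-SVP. Bond by bond, C5-C6 has made 62% of its change in bond order at the transition state, O1-C3 has made 59% of its change in bond order, and C8-C9 has made 31% of its change in bond order. In the calculation the three breaking bonds have made 51% of their change in bond order on average. As to position, the blind forecast that the transition state would be central holds: the saddle point is central.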